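`[CH2:1]=[NH+:8][CH2-:7].C[C:2](CC#N)=[CH2:9]`

Study notes, one step, starting from the drawing. C2 carries a methyl group and a cyanomethyl group, so the cyano group sits one carbon out from C2. C9 is a bare methylene end. C1 and C7 are the methylene ends on either side of N8, which bears a hydrogen and the formal plus charge, with the formal minus charge drawn on C7. The reaction as drawn: `[CH2:1]=[NH+:8][CH2-:7].C[C:2](CC#N)=[CH2:9]>>C[C@@:2]1(CC#N)[CH2:7][NH:8][CH2:1][CH2:9]1`.

As drawn, from left to right, this step is a 1,3-dipolar cycloaddition of an azomethine ylide to an alkene.

Partner A is `[CH2:1]=[NH+:8][CH2-:7]`, which bears C1, C7 and N8, and partner B is `[CH2:9]=[C:2](C)CC#N`, which bears C2 and C9. Two bonds have to form, C1-C9 and C7-C2. C1-N8 and C9-C2, both drawn double, each drop to a single bond. The product is a five-membered ring of C2, C7, N8, C1 and C9.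

What should happen, going by the structures alone? The forecaster reasoned that the dipole carries no bias between its two ends, so any unevenness would have to come from the alkene. The forecaster judged C9 to be the easy end. It reasoned that C2 would be the harder end because it becomes a quaternary centre. The forecaster thought that the cyano group stood too far from the double bond to pull on it much. The ylide should then go for the terminal carbon C9 first. On that reading C1-C9 would be clearly further along than C7-C2 at the transition state, and clearly the shorter of the two. The forecaster judged that the reactive ylide would keep the barrier down and that the quaternary centre forming at C2 would push it up somewhat.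

Now the transition state, where the reacting atoms form a ring of five in the exo arrangement. The optimised structure has lengths of 2.47 Å for C1-C9 and 2.52 Å for C7-C2 at the transition state. The forecast of 2.20 Å for C1-C9 came out 0.27 Å too short. For the second forming bond, the forecast of 2.50 Å for C7-C2 came out 0.02 Å too short, which counts as a hit.

How far has each bond come? A note on terms: by bond order is meant the Wiberg bond order in the IAO basis, by charge the IAO charge, at B3LYP-D3(BJ)/def2-SVP. The saddle point carries C1-C9 with a bond order of 0.26 at the transition state and C7-C2 with a bond order of 0.23. The two drawn double bonds stand at C1-N8 with a bond order of 1.37 and C9-C2 with a bond order of 1.65. C1-C9 has made 24% of its change in bond order, and C7-C2 has made 22% of its change in bond order. On the balance between the two forming bonds, the blind forecast that C1-C9 would be further along than C7-C2 at the transition state does not hold: C1-C9 and C7-C2 are about equally far along at the transition state. The saddle point is early, and the path has a single stage.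

Which partner gives up electrons? Partner A has given up 0.15 e of charge at the transition state, and partner B has taken up 0.15 e of charge at the transition state.

Energies next. A note on the convention: unless something else is named, barriers are counted from the complex of the two partners and given in electronic energy with zero-point energy, in the gas phase, at ωB97M-V/def2-TZVP//B3LYP-D3(BJ)/def2-SVP. What does bending each partner into shape cost? The electronic distortion energy of partner A at B3LYP-D3(BJ)/def2-SVP in the gas phase, 5.8 kcal/mol, is smaller than that of partner B, 7.0 kcal/mol. Against that cost stands an electronic interaction energy of -18.6 kcal/mol between the two distorted partners at the transition state at B3LYP-D3(BJ)/def2-SVP in the gas phase.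

How high is the step? The calculation arrives at a 5.1 kcal/mol barrier above the complex of the two partners, in electronic energy with zero-point energy at ωB97M-V/def2-TZVP//B3LYP-D3(BJ)/def2-SVP in the gas phase. The blind forecast of 9.0 kcal/mol for the barrier in electronic energy with zero-point energy above the complex of the two partners at ωB97M-V/def2-TZVP//B3LYP-D3(BJ)/def2-SVP in the gas phase came out 3.9 kcal/mol too high.

Where does the step end? The path closes with a reaction energy of -61.0 kcal/mol between the minima at the two ends of the path, in electronic energy with zero-point energy at ωB97M-V/def2-TZVP//B3LYP-D3(BJ)/def2-SVP in the gas phase.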